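The difluoromethyl member is `FC(F)[C:2]1=[CH:4][C:8](=[O:10])[C:7](=[O:5])[O:9]1>>FC(F)[C:2]([CH:4]=[C:8]=[O:10])=[O:9].[C-:7]#[O+:5]` and the acetyl(methyl)amino member is `CC(=O)N(C)[C:2]1=[CH:4][C:8](=[O:10])[C:7](=[O:5])[O:9]1>>CC(=O)N(C)[C:2]([CH:4]=[C:8]=[O:10])=[O:9].[C-:7]#[O+:5]`.

Read from left to right, both reactions drawn here are of one class: each is a loss of carbon monoxide from a furan-2,3-dione to an alpha-oxoketene.

The two structures differ in one group on C2: the difluoromethyl member carries a difluoromethyl group there, and the acetyl(methyl)amino member carries a nitrogen bearing a methyl and an acetyl group, joined to the ring through that nitrogen. All remaining atoms of the two reactants are the same. Each reactant is a five-membered ring of four carbons and one oxygen. Around the ring, O9 is bonded to C2 and to C7, C2 is double-bonded to C4, C4 carries one hydrogen and is bonded to C8, and C8 is bonded to C7. C8 bears the carbonyl oxygen O10 and C7 the carbonyl oxygen O5. In both reactions two bonds break, O9-C7 and C7-C8, and no bond forms between atoms that were apart. The ring opens, and C7 leaves with O5 as carbon monoxide. In the same step C4-C2 drops to a single bond, O9-C2 rises to a double bond, C8-C4 rises to a double bond and C7-O5 rises to a triple bond. The changed group sits on C2, an atom that keeps its bonds to O9 and C4, and C2 stands next to O9, the atom cut from C7. In the organic product C2 is a carbonyl carbon bearing O9 and the changed group, and C4 and C8 with O10 form the ketene end.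

All barriers here are electronic energies in the gas phase; both levels are asked on one set of geometries, optimised at B3LYP-D3(BJ)/def2-SVP; no lower barrier is named where the two lie within 1.0 kcal/mol; the two barriers have one kind of zero: the reactant at its lowest located minimum. At M06-2X/def2-TZVP the barrier is 25.2 kcal/mol for the difluoromethyl member and 24.1 kcal/mol for the acetyl(methyl)amino member; the acetyl(methyl)amino member's is the lower by 1.1 kcal/mol. For the difluoromethyl member the barrier at ωB97M-V/def2-TZVP is 24.6 kcal/mol, for the acetyl(methyl)amino member it is 22.9 kcal/mol: the acetyl(methyl)amino member has the lower one, by 1.7 kcal/mol. With the change of level the difluoromethyl member's barrier moves by -0.6 kcal/mol and the acetyl(methyl)amino member's by -1.2 kcal/mol; the gap, the acetyl(methyl)amino member's barrier less the difluoromethyl member's, goes from -1.1 kcal/mol to -1.7 kcal/mol: a move of 0.6 kcal/mol. With 345 pairs of 238 reactions of this class counted, the same change of level moves a barrier by 1.2 kcal/mol in the median and a pair's gap by 0.2 kcal/mol, sizes without sign; eight of ten gaps move by 0.6 kcal/mol or less; the order that is called at M06-2X/def2-TZVP, in 196 pairs, stands at ωB97M-V/def2-TZVP in 186, is turned round in none and is too close to call in 10; this pair is among those counted. Where a further pair of the class comes in, the gap at M06-2X/def2-TZVP carries over to ωB97M-V/def2-TZVP as it is, within 0.6 kcal/mol in eight cases of ten; a barrier by itself moves by 1.2 kcal/mol in the median, at least twice as far as a gap (0.2 kcal/mol); what is counted is how the change of level carries through a pair, not the error of either level. This pair's own move of the gap, 0.6 kcal/mol, lies within the 0.6 kcal/mol of eight in ten; the pair's order holds: the acetyl(methyl)amino member has the lower barrier at M06-2X/def2-TZVP and at ωB97M-V/def2-TZVP.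

How often such an estimate holds was counted on some computed cases of the class; for further cases it may hold less often.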